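`F[C:1]([CH:4]=[CH2:9])=[CH2:3].C[C:8]1=[CH:6]CCC1=O`

Two carbon-carbon bonds have to be made, C9-C6 and C3-C8. No bond breaks outright. The diene `F[C:1]([CH:4]=[CH2:9])=[CH2:3]` offers its two methylene ends, C9 and C3, and carries fluorine on C1. The enone `C[C:8]1=[CH:6]CCC1=O` offers the ring double bond C6-C8, with a methyl group on C8 and the carbonyl carbon next to it. As the two new bonds close, C9-C4 drops to a single bond, C1-C3 drops to a single bond and C6-C8 drops to a single bond, while C4-C1 rises to a double bond. The product `C[C@:8]12[CH2:3][C:1](F)=[CH:4][CH2:9][C@H:6]1CCC2=O` holds a new cyclohexene ring joined to the cyclopentanone along C6-C8, with the fluorine on the new double bond. At the saddle point the reacting atoms form a ring of six atoms, and the arrangement is exo. How high does this saddle point lie above the two separated molecules? What does each other level give when it is applied as a single point to the optimised structures of the saddle point and of the minima on both sides? For the convention of the energies, what follows is electronic energy at B3LYP-D3(BJ)/def2-SVP in the gas phase wherever nothing else is named, with each barrier counted from the separated molecules. The geometry's own level yields a 17.0 kcal/mol barrier in electronic energy above the separated molecules at B3LYP-D3(BJ)/def2-SVP in the gas phase. With the second basis set under the same name, the single points give a 16.7 kcal/mol barrier in electronic energy above the separated molecules at B3LYP-D3(BJ)/6-31G(d)//B3LYP-D3(BJ)/def2-SVP in the gas phase. Next in the series stands an 18.3 kcal/mol barrier in electronic energy above the separated molecules at PBE0-D3(BJ)/def2-TZVP//B3LYP-D3(BJ)/def2-SVP in the gas phase. The remaining two levels share a name and differ in basis set; one of them returns a 20.8 kcal/mol barrier in electronic energy above the separated molecules at ωB97X-D/def2-SVP//B3LYP-D3(BJ)/def2-SVP in the gas phase. Its partner returns a 24.5 kcal/mol barrier in electronic energy above the separated molecules at ωB97X-D/def2-TZVP//B3LYP-D3(BJ)/def2-SVP in the gas phase.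

The energy of the whole step is a separate question. How much energy separates the two sides? The optimised minima yield a reaction energy of -38.1 kcal/mol in electronic energy between the separate, relaxed molecules of the two sides at B3LYP-D3(BJ)/def2-SVP in the gas phase. The single points then give a reaction energy of -37.3 kcal/mol in electronic energy between the separate, relaxed molecules of the two sides at B3LYP-D3(BJ)/6-31G(d)//B3LYP-D3(BJ)/def2-SVP in the gas phase. After that comes a reaction energy of -41.4 kcal/mol in electronic energy between the separate, relaxed molecules of the two sides at PBE0-D3(BJ)/def2-TZVP//B3LYP-D3(BJ)/def2-SVP in the gas phase. The last two entries are a reaction energy of -46.6 kcal/mol in electronic energy between the separate, relaxed molecules of the two sides at ωB97X-D/def2-SVP//B3LYP-D3(BJ)/def2-SVP in the gas phase and a reaction energy of -39.2 kcal/mol in electronic energy between the separate, relaxed molecules of the two sides at ωB97X-D/def2-TZVP//B3LYP-D3(BJ)/def2-SVP in the gas phase.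

What remains is the shift of the barrier against the level of the geometry, in the same order of levels. Set against B3LYP-D3(BJ)/def2-SVP, B3LYP-D3(BJ)/6-31G(d)//B3LYP-D3(BJ)/def2-SVP moves the barrier, counted from the separated molecules, by 0.2 kcal/mol, which counts as about the same, both in electronic energy in the gas phase. Set against B3LYP-D3(BJ)/def2-SVP, PBE0-D3(BJ)/def2-TZVP//B3LYP-D3(BJ)/def2-SVP raises the barrier, counted from the separated molecules, by 1.3 kcal/mol, both in electronic energy in the gas phase. Set against B3LYP-D3(BJ)/def2-SVP, ωB97X-D/def2-SVP//B3LYP-D3(BJ)/def2-SVP raises the barrier, counted from the separated molecules, by 3.8 kcal/mol, both in electronic energy in the gas phase. Set against B3LYP-D3(BJ)/def2-SVP, ωB97X-D/def2-TZVP//B3LYP-D3(BJ)/def2-SVP raises the barrier, counted from the separated molecules, by 7.5 kcal/mol, both in electronic energy in the gas phase.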